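Look first at the molecules you are given: the two alkynes `FC(F)(F)OC[C:8]#[CH:4]` and `FC(F)(F)C[C:8]#[CH:4]`, and their common partner `CCC(=O)[N-:3][N+:7](C)=[CH2:6]`. What sits on the reacting atoms of the alkyne? C4 carries a hydrogen. C8 carries a methylene, and that methylene carries the group we are changing: trifluoromethoxy in one member, trifluoromethyl in the other. You can see that the change stands one carbon away from C8, and that it touches no atom that gains a bond. Here is the trifluoromethoxy member as drawn: `CCC(=O)[N-:3][N+:7](C)=[CH2:6].FC(F)(F)OC[C:8]#[CH:4]>>CCC(=O)[N:3]1[N:7](C)[CH2:6][CH:4]=[C:8]1COC(F)(F)F`. Two bonds form in this step: C6-C4 forms and N3-C8 forms. The product, `CCC(=O)N1C(COC(F)(F)F)=CCN1C`, has a five-membered ring.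

What should the change do to the barrier? The forecaster reasoned that neither group is conjugated with the alkyne. It expected their pull to be purely inductive and weakened by the methylene. It reasoned that an oxygen on that carbon would withdraw somewhat more strongly than a trifluoromethyl carbon, and that a poorer alkyne should have a slightly lower barrier. Lone pairs on the oxygen might give a little of that back. The two barriers should then be the same for practical purposes, with the trifluoromethoxy member fractionally lower.

What follows is electronic energy at ωB97M-V/def2-TZVP on geometries from B3LYP-D3(BJ)/def2-SVP in the gas phase, with each barrier counted from the separated molecules, wherever nothing else is named. The blind forecast that the two barriers would come out about the same does not hold: the barrier in electronic energy above the separated molecules at ωB97M-V/def2-TZVP//B3LYP-D3(BJ)/def2-SVP in the gas phase for the trifluoromethyl member, 12.2 kcal/mol, is higher than that for the trifluoromethoxy member, 10.7 kcal/mol. As for the size of the gap, the blind forecast of 0.4 kcal/mol for the gap between the two barriers in electronic energy above the separated molecules at ωB97M-V/def2-TZVP//B3LYP-D3(BJ)/def2-SVP in the gas phase came out 1.1 kcal/mol too small. In the calculation, the barrier in electronic energy above the separated molecules at ωB97M-V/def2-TZVP//B3LYP-D3(BJ)/def2-SVP in the gas phase of the trifluoromethoxy member lies 1.5 kcal/mol below that of the trifluoromethyl member.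

Now take C8, the reacting atom that carries the methylene. What distance separates it from N3? The optimised structures place N3-C8 at 2.38 Å at the transition state of the trifluoromethoxy member and N3-C8 at 2.41 Å at the transition state of the trifluoromethyl member. And the other end of the alkyne, with the progress of both bonds? The bond orders are of Wiberg's kind, in the IAO basis, at B3LYP-D3(BJ)/def2-SVP. Side by side, the two members are about the same in the C6-C4 distance, the mean share of their change in bond order that the two forming bonds have made and the synchronicity, all at the transition state. The transition state is early in both members.

Where does the step end? The reaction energy in electronic energy between the separate, relaxed molecules of the two sides at ωB97M-V/def2-TZVP//B3LYP-D3(BJ)/def2-SVP in the gas phase for the trifluoromethyl member, -65.3 kcal/mol, is higher than that for the trifluoromethoxy member, -67.7 kcal/mol.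

How far does all this hang on the method? The barrier in electronic energy above the separated molecules at B3LYP-D3(BJ)/def2-SVP in the gas phase for the trifluoromethyl member, 7.0 kcal/mol, is higher than that for the trifluoromethoxy member, 4.2 kcal/mol.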